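One group changes and nothing else: where the fluoro member has a fluoro group on its six-membered ring, the nitro member has a nitro group on that very carbon. We write the fluoro reaction as `Fc1cccc(=[S:6])[nH:8]1.[OH2:4]>>Fc1cccc([SH:6])[n:8]1.[OH2:4]`, and the nitro member starts from `O=[N+]([O-])c1cccc(=S)[nH]1` with a water molecule just the same.

Let us walk through the drawing. S6 sits double-bonded on a ring carbon, N8 in the ring carries H8, and the water brings O4 and H4. Reading across the arrow, we see H8 pass from N8 to O4, and H4 pass from O4 to S6. That gives us four bonds to keep track of: H8-O4 forms, S6-H4 forms, H8-N8 breaks and O4-H4 breaks. Where is the varied group in all this? It stands on the ring carbon bonded to N8, next to an atom that loses a bond, and it is itself on no reacting atom.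

We have three questions on the board. How does the barrier respond to the swap? Does the H8-N8 distance at the transition state respond, with N8 right beside the substituted carbon? And do the other three bonds, or the end of the step, show anything at all?

Now we need energies, and we settle their meaning once: what follows is electronic energy at ωB97M-V/def2-TZVP on geometries from B3LYP-D3(BJ)/ma-def2-SVP (with p functions on hydrogen) in a conductor-like polarizable continuum model of water wherever nothing else is named, with each barrier counted from the separated molecules; the geometries were optimised in that medium too. On the barrier itself, from the fluoro member to the nitro member the barrier in electronic energy above the separated molecules at ωB97M-V/def2-TZVP//B3LYP-D3(BJ)/ma-def2-SVP (with p functions on hydrogen) in a conductor-like polarizable continuum model of water goes down by 1.1 kcal/mol, from 6.5 kcal/mol to 5.4 kcal/mol.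

Let us go to the saddle points and begin at the bond beside the group. H8-N8 at the transition state of the nitro member, 1.64 Å, is longer than that bond at the transition state of the fluoro member, 1.58 Å. The other three distances belong in the same view, and we write out each member in turn. The fluoro saddle point has lengths of 1.05 Å for H8-O4 and 1.73 Å for S6-H4 and 1.58 Å for H8-N8 and 1.16 Å for O4-H4 at the transition state of the fluoro member. For the nitro member the calculation finds lengths of 1.04 Å for H8-O4 and 1.73 Å for S6-H4 and 1.64 Å for H8-N8 and 1.16 Å for O4-H4 at the transition state of the nitro member.

How far has each bond come? For that we need a yardstick: by bond order is meant the Wiberg bond order in the IAO basis, at B3LYP-D3(BJ)/ma-def2-SVP (with p functions on hydrogen). In the fluoro member we compare the two bonds at H8: at the transition state of the fluoro member, H8-N8 and H8-O4 are about equally far along. Against the bonds at H4, at the transition state of the fluoro member, H8-N8 is further along than S6-H4, and H8-N8 is further along than O4-H4 at the transition state of the fluoro member. The nitro member goes through the same comparisons: H8-N8 and H8-O4 are about equally far along at the transition state of the nitro member. Against its bonds at H4, at the transition state of the nitro member, H8-N8 is further along than S6-H4, and at the transition state of the nitro member, H8-N8 is further along than O4-H4.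

Setting the members side by side, the two members are about the same in the H8-O4 distance, the S6-H4 distance, the O4-H4 distance, the mean share of their change in bond order that the four forming and breaking bonds have made and the synchronicity, all at the transition state.

Where does the step end? The reaction energy in electronic energy between the separate, relaxed molecules of the two sides at ωB97M-V/def2-TZVP//B3LYP-D3(BJ)/ma-def2-SVP (with p functions on hydrogen) in a conductor-like polarizable continuum model of water for the fluoro member, -1.0 kcal/mol, and that for the nitro member, -0.9 kcal/mol, are about the same.

We close with the barriers of the two members once again, and the barrier in electronic energy above the separated molecules at B3LYP-D3(BJ)/ma-def2-SVP (with p functions on hydrogen) in a conductor-like polarizable continuum model of water for the fluoro member, 5.6 kcal/mol, and that for the nitro member, 5.1 kcal/mol, are about the same.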